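`CC/[N:9]=[C:5](\C)[O:2][C:6](=O)c1ccccc1`

Look at the left-hand structure as drawn. N9 carries an ethyl group and a double bond to C5. C5 carries a methyl group and O2, and O2 carries C6, the carbonyl carbon of a benzoyl group. Follow the chain and you see that N9 and C6 are linked through C5 and O2. Now take the whole change: `CC/[N:9]=[C:5](\C)[O:2][C:6](=O)c1ccccc1>>CC[N:9]([C:5](C)=[O:2])[C:6](=O)c1ccccc1`. As drawn, from left to right, this step is a Mumm rearrangement.

What has happened to the bonds? N9-C6 forms and O2-C6 breaks, so the benzoyl group has passed from oxygen to nitrogen. C5-O2 rises to a double bond, and C5-N9 drops to a single bond. On the right, N9 carries the ethyl group, C5 and C6, and each of those two carbons has a double bond to oxygen.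

How high is the barrier between these two structures? That sounds like a simple question, but which kind of energy do you mean, and from which starting point do you count? We take both questions in turn.

Let us fix the terms: what follows is electronic energy at ωB97M-V/def2-TZVP on geometries from B3LYP-D3(BJ)/def2-SVP in the gas phase, with each barrier counted from the reactant at its lowest located minimum, wherever nothing else is named. On that footing the calculation gives a barrier of 21.8 kcal/mol above the reactant at its lowest located minimum, in electronic energy at ωB97M-V/def2-TZVP//B3LYP-D3(BJ)/def2-SVP in the gas phase.

What happens when the vibrations enter? Next on the ladder stands a barrier of 20.5 kcal/mol above the reactant at its lowest located minimum, in electronic energy with zero-point energy at ωB97M-V/def2-TZVP//B3LYP-D3(BJ)/def2-SVP in the gas phase. Going from electronic energy to electronic energy with zero-point energy at B3LYP-D3(BJ)/def2-SVP in the gas phase lowers the barrier, counted from the reactant at its lowest located minimum, by 1.3 kcal/mol.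

The enthalpy of activation is the heat taken up at constant pressure in carrying the reactant to the saddle point. For this step you get a barrier of 20.5 kcal/mol above the reactant at its lowest located minimum, in enthalpy at ωB97M-V/def2-TZVP//B3LYP-D3(BJ)/def2-SVP in the gas phase. Going from electronic energy to enthalpy at B3LYP-D3(BJ)/def2-SVP in the gas phase lowers the barrier, counted from the reactant at its lowest located minimum, by 1.3 kcal/mol.

And the free energy? Here the calculation places a barrier of 20.9 kcal/mol above the reactant at its lowest located minimum, in free energy (harmonic, 1 atm) at ωB97M-V/def2-TZVP//B3LYP-D3(BJ)/def2-SVP in the gas phase. Going from electronic energy to free energy (harmonic, 1 atm) at B3LYP-D3(BJ)/def2-SVP in the gas phase moves the barrier, counted from the reactant at its lowest located minimum, by 0.9 kcal/mol: the two values count as about the same.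

What about the low modes? Their treatment gives a barrier of 20.8 kcal/mol above the reactant at its lowest located minimum, in free energy (low modes after Grimme, 1 atm) at ωB97M-V/def2-TZVP//B3LYP-D3(BJ)/def2-SVP in the gas phase.

Now change the standard state, and you read a barrier of 20.9 kcal/mol above the reactant at its lowest located minimum, in free energy (harmonic, 1 M) at ωB97M-V/def2-TZVP//B3LYP-D3(BJ)/def2-SVP in the gas phase. With both changes at once, the figure is a barrier of 20.8 kcal/mol above the reactant at its lowest located minimum, in free energy (low modes after Grimme, 1 M) at ωB97M-V/def2-TZVP//B3LYP-D3(BJ)/def2-SVP in the gas phase.

From where is the barrier counted? Everything so far starts at the reactant at its lowest located minimum. The path itself begins at a minimum of its own at the reactant end. Counted from there, the calculation has a barrier of 19.1 kcal/mol above the minimum at the reactant end of the path, in electronic energy at ωB97M-V/def2-TZVP//B3LYP-D3(BJ)/def2-SVP in the gas phase.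

Where does the step lead? The step has a reaction energy that comes to -14.4 kcal/mol between the minima at the two ends of the path, in electronic energy at ωB97M-V/def2-TZVP//B3LYP-D3(BJ)/def2-SVP in the gas phase. The same path has a reaction energy that comes to -16.0 kcal/mol between the minima at the two ends of the path, in electronic energy at B3LYP-D3(BJ)/def2-SVP in the gas phase.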